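In `COC[C:9]1=[CH:8][C:5](=O)[C@@H:6]1[Si](C)(C)C>>COC/[C:9]([CH:8]=[C:5]=O)=[CH:6]\[Si](C)(C)C` the one bond that has to break is C5-C6, and you will find none drawn as newly made. What about the rest of the skeleton? C5-C8 rises to a double bond. C9-C6 rises to a double bond as well, and C8-C9 drops to a single bond. You can read all of that off the drawing: the four-membered ring opens into a chain, C5 keeps its oxygen, and the trimethylsilyl group stays on C6.

Now the one change. You have the methoxymethyl member, `COC[C:9]1=[CH:8][C:5](=O)[C@@H:6]1[Si](C)(C)C`, and the ethoxycarbonyl member, `CCOC(=O)[C:9]1=[CH:8][C:5](=O)[C@@H:6]1[Si](C)(C)C`. Where does the varied group stand? It stands on C9, and C9 is bonded to C6. That places it on the neighbour of one end of the breaking bond, on an atom whose two ring bonds are both among those that change.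

Two questions are open. What does the swap do to the barrier? And what do you see at C5 and C6 once the ring is opening?

Take the barrier. As the convention for what comes, unless something else is named, an energy here is an electronic energy at ωB97M-V/def2-TZVP on geometries from B3LYP-D3(BJ)/def2-SVP in the gas phase, and a barrier is counted from the reactant at its lowest located minimum. In the calculation, going from the methoxymethyl member to the ethoxycarbonyl member lowers the barrier in electronic energy above the reactant at its lowest located minimum at ωB97M-V/def2-TZVP//B3LYP-D3(BJ)/def2-SVP in the gas phase by 1.4 kcal/mol, from 28.9 kcal/mol to 27.5 kcal/mol.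

Now look at the two transition states. For the bonds and atoms, the charges are IAO charges and the bond orders are of Wiberg's kind, in the IAO basis, at B3LYP-D3(BJ)/def2-SVP. Begin with the breaking bond C5-C6 and its carbonyl end: the two members are about the same in the C5-C6 distance and the charge on C5, all at the transition state. And what about C6, the end bonded to C9? Here the charge on C6 at the transition state of the methoxymethyl member, -0.52 e, is more negative than that at the transition state of the ethoxycarbonyl member, -0.49 e. Where on the path does each saddle point stand? The transition state is central in both members.

Where does the step end? You arrive at the open chains `COC/C(C=C=O)=C\[Si](C)(C)C` and `CCOC(=O)/C(C=C=O)=C\[Si](C)(C)C`, and for these the reaction energy in electronic energy between the reactant and the product, each at its lowest located minimum at ωB97M-V/def2-TZVP//B3LYP-D3(BJ)/def2-SVP in the gas phase for the ethoxycarbonyl member, -4.2 kcal/mol, is lower than that for the methoxymethyl member, -2.2 kcal/mol.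

One more look at the barriers: the barrier in electronic energy above the reactant at its lowest located minimum at B3LYP-D3(BJ)/def2-SVP in the gas phase for the ethoxycarbonyl member, 24.2 kcal/mol, is lower than that for the methoxymethyl member, 26.0 kcal/mol.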